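`C[C@@H]1[C@@H](CO)[C@H:4]2[C:9](=O)[O:8][C@@H:5]1[CH:7]=[CH:3]2`

Two bonds have to break in this step, C4-C9 and C5-O8: `C[C@@H]1[C@@H](CO)[C@H:4]2[C:9](=O)[O:8][C@@H:5]1[CH:7]=[CH:3]2>>O=[C:9]=[O:8].C[C@@H]1[C@@H](CO)[CH:4]=[CH:3][CH:7]=[CH:5]1`. The step drawn here, read from left to right, is a retro-Diels-Alder loss of carbon dioxide from the bicyclic adduct of a 2-pyrone and an alkene.

Read the reactant with me, atom by atom. It holds a six-membered carbon ring. The members of that ring are C4, C3, C7, C5 and the two carbons that bear the methyl group and the hydroxymethyl group. The carbon with the methyl group is the neighbour of C5, and the carbon with the hydroxymethyl group is the neighbour of C4. Across the ring runs a bridge: C4 is joined to C9, C9 to O8, and O8 to C5. C9 also carries the carbonyl oxygen, and C3 and C7 share the double bond of the ring.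

Now cut the bridge at both of its ends. C9 and O8 leave with the carbonyl oxygen as carbon dioxide, and O8-C9 rises to a double bond. In the ring, C4-C3 rises to a double bond, C7-C5 rises to a double bond, and C3-C7 drops to a single bond. The methyl group and the hydroxymethyl group stay where they are, and you end with a ring that holds two double bonds.

Take the conventions for our walk along the path: energies are given in electronic energy at B3LYP-D3(BJ)/def2-SVP in the gas phase and a barrier is counted from the minimum at the reactant end of the path, unless something else is named. For the bonds, the charges are IAO charges and the bond orders are of Wiberg's kind, in the IAO basis.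

Put your eye on C4-C9 and C5-O8: the point at 4% of the stretch of the path in which the bonds change has an electronic energy at B3LYP-D3(BJ)/def2-SVP in the gas phase of 9.0 kcal/mol above the minimum at the reactant end of the path, with 1.52 Å for C4-C9 (bond order 0.93), 1.65 Å for C5-O8 (0.79).

Do these two bonds change together, or one after the other? Along the path C5-O8 changes before C4-C9. In numbers, C5-O8 reaches half of its change at 37% of the stretch of the path in which the bonds change, and C4-C9 reaches half of its change at 62% of that stretch.

Now look again at C4-C9 and C5-O8: the point at 53% of the stretch of the path in which the bonds change has an electronic energy at B3LYP-D3(BJ)/def2-SVP in the gas phase of 29.4 kcal/mol above the minimum at the reactant end of the path, with 1.75 Å for C4-C9 (bond order 0.63), 2.26 Å for C5-O8 (0.23).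

At 53% of that stretch the path is not yet at its end: the energy there lies 34.7 kcal/mol above the minimum at the product end of the path. The calculation gives a -5.3 kcal/mol reaction energy in electronic energy between the minima at the two ends of the path at B3LYP-D3(BJ)/def2-SVP in the gas phase.

How high is the barrier? The path has a barrier that comes to 29.4 kcal/mol in electronic energy above the minimum at the reactant end of the path at B3LYP-D3(BJ)/def2-SVP in the gas phase. Right beside it stands a barrier that comes to 37.0 kcal/mol in electronic energy above the minimum at the reactant end of the path at ωB97M-V/def2-TZVP//B3LYP-D3(BJ)/def2-SVP in the gas phase.

Where does the transition state lie? Judged by how far the bond changes have come at the transition state, 54% on average (under 40% early, over 60% late), the transition state is central; the per cent of the stretch says where it lies on the way, which is another measure. And which of the two bonds has come further there? C5-O8 is further along than C4-C9 at the transition state.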